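`O[CH:5]([CH:9]=[CH2:1])[N:8]([OH:2])[NH2:10]`

Two bonds have to break and one has to be made: H2-O2 breaks, C5-N8 breaks, and C1-H2 forms. That is the core of what turns `O[CH:5]([CH:9]=[CH2:1])[N:8]([OH:2])[NH2:10]` into the enol `O/[CH:5]=[CH:9]/[CH3:1]` and the fragment `[O:2]=[N:8][NH2:10]`.

Reading the starting material as drawn, C5 carries a hydroxyl group, the vinyl group C9=C1 and the nitrogen N8. N8 in turn carries the hydroxyl group O2-H2 and the amino nitrogen N10. The hydrogen H2 has to travel from O2 to the terminal alkene carbon C1. Counting round from C1 through C9, C5, N8 and O2 to H2 gives six atoms, and these six form the ring at the transition state. N10 is outside that ring. The rest is bookkeeping in the drawn structures. C1-C9 drops to a single bond. C5-C9 rises to a double bond. N8-O2 rises to a double bond. The whole event is written as `O[CH:5]([CH:9]=[CH2:1])[N:8]([OH:2])[NH2:10]>>O/[CH:5]=[CH:9]/[CH3:1].[O:2]=[N:8][NH2:10]`.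

What is open? Where on the path does the transition state lie? How high is it? At the top, how do the hydrogen transfer and the cleavage at C5 compare? Does anything rest between the two ends?

A word on conventions: the bond orders are of Wiberg's kind, in the IAO basis. For the energies, the level is B3LYP-D3(BJ)/def2-SVP in the gas phase and the energies are given in electronic energy, unless something else is named; a barrier is counted from the minimum at the reactant end of the path.

Now walk from the reactant end. The things to watch in the molecule are the gap between H2 and C1, the grip of O2 on H2, and the link from C5 to N8. At a point on the way up, 24% into the stretch of the path in which the bonds change, the electronic energy at B3LYP-D3(BJ)/def2-SVP in the gas phase stands at 19.8 kcal/mol above the minimum at the reactant end of the path; C1-H2 is 1.83 Å long (bond order 0.09), H2-O2 is 0.99 Å long (0.76), C5-N8 is 1.81 Å long (0.72).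

Next look at the same three contacts at the top of the path. As for its place, the transition state lies at 52% of the stretch of the path in which the bonds change. There, 52% into the stretch of the path in which the bonds change, the electronic energy at B3LYP-D3(BJ)/def2-SVP in the gas phase stands at 27.5 kcal/mol above the minimum at the reactant end of the path; C1-H2 is 1.50 Å long (bond order 0.32), H2-O2 is 1.14 Å long (0.55), C5-N8 is 2.08 Å long (0.42).

How do the bonds compare at that point? For the two breaking bonds, C5-N8 is further along than H2-O2 at the transition state. For the two bonds that hold H2, H2-O2 and C1-H2 are about equally far along at the transition state. Looking at the changes as a whole, judged by how far the bond changes have come, the transition state is central.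

Is there a stop on the way? The computed profile says that the path has a single stage.

What do the fragments look like close to the product end? The contacts to inspect are again those of H2 with C1 and O2, and the gap from C5 to N8: 97% into the stretch of the path in which the bonds change, the electronic energy at B3LYP-D3(BJ)/def2-SVP in the gas phase stands at 1.6 kcal/mol below the minimum at the reactant end of the path; C1-H2 is 1.11 Å long (bond order 0.90), H2-O2 is 1.93 Å long (0.04), C5-N8 is 2.41 Å long (0.06).

That leaves the height of the climb. The path itself has a barrier in electronic energy above the minimum at the reactant end of the path at B3LYP-D3(BJ)/def2-SVP in the gas phase that comes to 27.5 kcal/mol. On the same geometries, the second method returns a barrier in electronic energy above the minimum at the reactant end of the path at ωB97M-V/def2-TZVP//B3LYP-D3(BJ)/def2-SVP in the gas phase that comes to 39.1 kcal/mol.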